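`C[Se:5]C.C1CC1[C:3](=[O:4])[O:1][OH:9]`

Notes to self, for the selenium step. Se5 carries two methyl groups. In the other molecule, C3 bears a three-membered carbon ring, the carbonyl oxygen O4 and the oxygen O1. O1 is bonded to O9, and O9 carries H9. The reaction as drawn: `C[Se:5]C.C1CC1[C:3](=[O:4])[O:1][OH:9]>>C[Se:5](C)=[O:9].C1CC1[C:3]([OH:4])=[O:1]`

As drawn, from left to right, this step is an oxidation of a selenide to the selenoxide by a peracid.

Comparing the two sides, Se5-O9 forms and H9-O4 forms, while O9-H9 and O9-O1 break. C3-O4 drops to a single bond and O1-C3 rises to a double bond. Se5 is drawn with a double bond to O9 in the product, and the former H9 is bonded to O4. The methyl groups and the ring take part in none of the drawn bond changes.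

The saddle point and the minima on both sides were optimised at B3LYP-D3(BJ)/def2-SVP, and every other level here is a single point on those geometries. How high does the saddle point lie above the separated molecules at each level? How much energy does the step release at each level? Here the level is B3LYP-D3(BJ)/def2-SVP in the gas phase, energies are told in electronic energy and a barrier is measured from the separated molecules, save where something else is named.

On the optimised structures, the calculation arrives at a 2.3 kcal/mol barrier in electronic energy above the separated molecules at B3LYP-D3(BJ)/def2-SVP in the gas phase. The first single point on this saddle point gives a 5.7 kcal/mol barrier in electronic energy above the separated molecules at B3LYP/def2-SVP//B3LYP-D3(BJ)/def2-SVP in the gas phase. The second single point gives a 13.2 kcal/mol barrier in electronic energy above the separated molecules at ωB97M-V/def2-TZVP//B3LYP-D3(BJ)/def2-SVP in the gas phase.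

Now the two ends of the step. The optimised minima come with a reaction energy that comes to -23.4 kcal/mol in electronic energy between the separate, relaxed molecules of the two sides at B3LYP-D3(BJ)/def2-SVP in the gas phase. The first single point yields a reaction energy that comes to -22.7 kcal/mol in electronic energy between the separate, relaxed molecules of the two sides at B3LYP/def2-SVP//B3LYP-D3(BJ)/def2-SVP in the gas phase. The second single point yields a reaction energy that comes to -29.9 kcal/mol in electronic energy between the separate, relaxed molecules of the two sides at ωB97M-V/def2-TZVP//B3LYP-D3(BJ)/def2-SVP in the gas phase.

Back to the saddle point, to note how far each barrier lies from the one at the level of the optimisation, in the same order as above. Set against B3LYP-D3(BJ)/def2-SVP, B3LYP/def2-SVP//B3LYP-D3(BJ)/def2-SVP raises the barrier, counted from the separated molecules, by 3.4 kcal/mol; both barriers are in electronic energy in the gas phase. For the second single point, set against B3LYP-D3(BJ)/def2-SVP, ωB97M-V/def2-TZVP//B3LYP-D3(BJ)/def2-SVP raises the barrier, counted from the separated molecules, by 10.9 kcal/mol; both barriers are in electronic energy in the gas phase.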